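I start with the drawing: `COC(=O)[CH:5]=[N+:8]=[N-:3].COC[C:9](C)=[S:2]>>COC[C@@:9]1(C)[N:3]=[N:8][C@@H:5](C(=O)OC)[S:2]1`. C5 carries an ester group and one hydrogen, and it is bonded to N8. N3 is the terminal nitrogen, bonded to N8 alone. On the other partner, C9 carries a methyl group and a methoxymethyl group, and it is double-bonded to S2. S2 has no other neighbour. In the product, C5 is bonded to S2 and N3 is bonded to C9. So two bonds form, C5-S2 and N3-C9. C5-N8 drops to a single bond. S2-C9 drops to a single bond. The product ring holds five atoms: C5, N8, N3, C9 and S2.

The step drawn here, read from left to right, is a 1,3-dipolar cycloaddition of a diazo compound to a thiocarbonyl group.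

Now I turn to the barrier of this step. How high is it? From which point do I count it? Does the number stay put when the level of theory changes? And when the medium changes?

I need an energy now, and I fix the convention: energies are given in electronic energy at ωB97M-V/def2-TZVP//B3LYP-D3(BJ)/def2-SVP in the gas phase, unless something else is named, and a barrier is counted from the separated molecules. The calculation finds a 9.6 kcal/mol barrier in electronic energy above the separated molecules at ωB97M-V/def2-TZVP//B3LYP-D3(BJ)/def2-SVP in the gas phase.

That number has the separated molecules as its zero. The two partners also form a complex, and that minimum at the reactant end of the path is a zero of its own. Taken from there, the same saddle point carries a 16.1 kcal/mol barrier in electronic energy above the complex of the two partners at ωB97M-V/def2-TZVP//B3LYP-D3(BJ)/def2-SVP in the gas phase.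

So I hold one saddle point and two barriers. How far apart do the two zeros lie on the level of the geometries? Counted from the complex of the two partners the barrier in electronic energy at B3LYP-D3(BJ)/def2-SVP in the gas phase is 9.6 kcal/mol higher than counted from the separated molecules. Keep basis-set superposition in mind: with a double-zeta basis, partners that sit close use each other's basis functions, so the complex and the saddle point both come out a few kcal/mol too low relative to the separated molecules.

Next I leave the geometries alone and change only the level of the energy. On the geometries optimised at B3LYP-D3(BJ)/def2-SVP, the saddle point's and those of the minima on both sides, the barrier in electronic energy above the separated molecules in the gas phase comes to 4.8 kcal/mol at B3LYP-D3(BJ)/def2-SVP, 13.4 kcal/mol at B3LYP/6-31G(d), 4.8 kcal/mol at B3LYP-D3(BJ)/6-31G(d), 8.6 kcal/mol at B3LYP-D3(BJ)/def2-TZVP and 9.6 kcal/mol at ωB97M-V/def2-TZVP.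

Three of these I set against the level on which the geometries were optimised. Take the first of the three: set against B3LYP-D3(BJ)/def2-SVP, B3LYP/6-31G(d)//B3LYP-D3(BJ)/def2-SVP raises the barrier, counted from the separated molecules, by 8.6 kcal/mol, both in electronic energy in the gas phase. The second: set against B3LYP-D3(BJ)/def2-SVP, B3LYP-D3(BJ)/6-31G(d)//B3LYP-D3(BJ)/def2-SVP moves the barrier, counted from the separated molecules, by 0.0 kcal/mol, which counts as about the same, both in electronic energy in the gas phase. And the third: set against B3LYP-D3(BJ)/def2-SVP, B3LYP-D3(BJ)/def2-TZVP//B3LYP-D3(BJ)/def2-SVP raises the barrier, counted from the separated molecules, by 3.8 kcal/mol, both in electronic energy in the gas phase.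

Last comes the medium, with four continuum settings in all. I take one solvent first: going from the gas phase to a conductor-like polarizable continuum model of acetonitrile at B3LYP-D3(BJ)/def2-SVP, in electronic energy, raises the barrier, counted from the separated molecules, by 1.8 kcal/mol, and going from the gas phase to the SMD (solvation model based on density) continuum model of acetonitrile at B3LYP-D3(BJ)/def2-SVP, in electronic energy, raises the barrier, counted from the separated molecules, by 1.3 kcal/mol. Then I take the other: going from the gas phase to a conductor-like polarizable continuum model of toluene at B3LYP-D3(BJ)/def2-SVP, in electronic energy, moves the barrier, counted from the separated molecules, by 1.0 kcal/mol, which counts as about the same, and going from the gas phase to the SMD (solvation model based on density) continuum model of toluene at B3LYP-D3(BJ)/def2-SVP, in electronic energy, moves the barrier, counted from the separated molecules, by 0.8 kcal/mol, which counts as about the same.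

Where does the step lead? The step has a -21.1 kcal/mol reaction energy in electronic energy between the minima at the two ends of the path at ωB97M-V/def2-TZVP//B3LYP-D3(BJ)/def2-SVP in the gas phase. The path also has a -14.2 kcal/mol reaction energy in electronic energy between the minima at the two ends of the path at B3LYP-D3(BJ)/def2-SVP in the gas phase.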